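What came first to the forecaster's mind on seeing `c12c(cccc2)nc(n1-c1c[cH:3][c:11]([cH:4][c:5]1[O:1][CH2:9][CH:6]=[CH2:10])C)N>>c12nc(n(c2cccc1)C1[C:5](=[O:1])[C@H:4]([C:11](=[CH:3]C=1)C)[CH2:10][CH:6]=[CH2:9])N`? It thought of a single concerted shift of the allyl group.

Before you go on, read the labels with me. O1 links ring carbon C5 to C9, the methylene end of the allyl group; C6 is the middle carbon of that group and C10 its terminal carbon. C4 is the ring carbon bearing a hydrogen between C5 and C11, and C11 carries the methyl group. What must change? C9-O1 breaks and C10-C4 forms. O1-C5 turns into a double bond, C6-C9 rises to a double bond, and C10-C6 becomes a single bond. The drawing shows the Claisen rearrangement of an allyl aryl ether.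

So how high should the barrier be? The forecaster reasoned that the main cost was the lost benzene character of the ring. It expected a new carbonyl group and a new carbon-carbon bond to repay that only in part. And the substituents? The forecaster expected the methyl group to matter only slightly. The aminobenzimidazole group should add only a small effect, since the forecaster pictured it twisted out of the ring plane. The forecaster therefore expected a barrier close to that of the parent allyl phenyl ether. What about the geometry of the saddle point? The forecaster expected the carbon-oxygen bond to be clearly stretched, and it expected the forming bond C10-C4 to be somewhat longer than C9-O1.

Now you can turn to the numbers. The neural network potential OrbMol v2 supplied both geometries and energies. Energies are gas-phase electronic energy, measured from the path's first minimum, unless said otherwise.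

How high does the barrier lie, then? The calculation yields a 35.1 kcal/mol barrier. The blind guess of 37.0 kcal/mol for the barrier came out 1.9 kcal/mol too high. And the product? For that side the computation finds a reaction energy that comes to 8.7 kcal/mol between the minima at either end. One starting conformer lies behind the barrier.

Next, look at the bonds themselves. The bond orders are of Wiberg's kind, taken from GFN2-xTB. The two bonds drawn as forming and breaking carry C10-C4 with a bond order of 0.35 in the transition structure and C9-O1 with a bond order of 0.33. The allyl carbons show C6-C9 with a bond order of 1.47 and C10-C6 with a bond order of 1.47. In the ring you find C5-C4 with a bond order of 1.21, C4-C11 with a bond order of 1.23 and C11-C3 with a bond order of 1.55. The bond to oxygen has O1-C5 with a bond order of 1.40.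

How long is the forming bond? The optimised structures have C10-C4 at 1.57 Å at the path's end and C10-C4 at 2.16 Å at the saddle. The forecast of 2.30 Å for C10-C4 turned out 0.14 Å too long.

And the breaking bond? Here the optimised structures show C9-O1 measuring 1.44 Å in the path's first minimum and C9-O1 at 2.05 Å in the transition structure. The guess of 2.15 Å for C9-O1 ended up 0.10 Å too long. The potential approximates ωB97M-V/def2-TZVPD. A shift fitted to DFT on related steps lowered the energy of the saddle point by three tenths of a kcal/mol.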